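The reactant `C/[C:3](=[N:7]\O)[C:5]([NH2:1])=[O:9]` carries three groups on the central carbon C3: a methyl group, the oxime nitrogen N7 with its hydroxyl group, and the carbonyl carbon C5. C5 in turn bears the oxygen O9 and the amino nitrogen N1. In the product `C[C:3](=[C:5]=[O:9])[N:7]([NH2:1])O` the amino group sits on N7, and C5 keeps only C3 and O9 as neighbours. Two bonds are redrawn outright. N1-N7 forms and C5-N1 breaks. Around them, C5-C3 rises to a double bond and C3-N7 drops to a single bond. The atoms N1, C5, C3 and N7 make up a ring of four atoms at the transition state, and no hydrogen changes place.

From the structures alone, the forecaster reasoned that the lone pair of N1 is shared with the carbonyl group and that C5-N1 should therefore be unwilling to stretch. It reasoned that N7 would have to give up its double bond to C3 and become pyramidal to accept the amino group. The forecaster judged the product to be much less stable than the conjugated amide, so it expected a steep climb and a late transition state. It expected C5-N1 to change before N1-N7, since the amino group would have to come loose before it could swing across to N7. The forecaster pictured the migration as one continuous motion over one saddle, without an intermediate. It expected the loss of amide conjugation, the bridged geometry and the unfavourable ketene formation to set the height of the barrier.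

The path can now be followed from the reactant end. On conventions, the level is B3LYP-D3(BJ)/def2-SVP in the gas phase and the energies are given in electronic energy, unless something else is named; a barrier is counted from the minimum at the reactant end of the path. For the electronic descriptors, charges are IAO charges and bond orders are Wiberg bond orders in the IAO basis.

The thing to look at on the way up is the distance between the two nitrogen atoms set against the amide bond. The calculation places a point there: 25% into the stretch of the path in which the bonds change, the electronic energy at B3LYP-D3(BJ)/def2-SVP in the gas phase stands at 69.4 kcal/mol above the minimum at the reactant end of the path; N1-N7 is 2.04 Å long (bond order 0.24), C5-N1 is 1.46 Å long (1.01).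

How high is the top of the climb? The calculation gives a barrier of 84.0 kcal/mol in electronic energy above the minimum at the reactant end of the path at B3LYP-D3(BJ)/def2-SVP in the gas phase. A second level on the same geometry gives a barrier of 85.9 kcal/mol in electronic energy above the minimum at the reactant end of the path at ωB97M-V/def2-TZVP//B3LYP-D3(BJ)/def2-SVP in the gas phase. On the height, the blind forecast of 60.0 kcal/mol for the barrier in electronic energy above the minimum at the reactant end of the path at B3LYP-D3(BJ)/def2-SVP in the gas phase came out 24.0 kcal/mol too low.

Where along the bond changes does this summit stand? According to the calculation, the transition state comes at 47% of the stretch of the path in which the bonds change. On its position, the blind forecast that the transition state would be late does not hold: judged by how far the bond changes have come, the transition state is central.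

Which of the two redrawn bonds moves ahead of the other? The calculation locates both midpoints: N1-N7 is half changed at 41% of the stretch of the path in which the bonds change, and C5-N1 is half changed at 57% of that stretch. On the sequence, the blind forecast that C5-N1 would change before N1-N7 along the path has the numbers leaning against it: they put N1-N7 ahead, though not by enough on every measure for a firm call.

Beyond the summit the amino group is to be looked for on N7, and the carbonyl carbon is to be checked for what remains of its link to N1. Near the end of the stretch the calculation finds this: 99% into the stretch of the path in which the bonds change, the electronic energy at B3LYP-D3(BJ)/def2-SVP in the gas phase stands at 63.9 kcal/mol above the minimum at the reactant end of the path; N1-N7 is 1.42 Å long (bond order 1.03), C5-N1 is 2.25 Å long (0.12).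

The remaining question is whether the bond changes fall into separate episodes along the way. On the course of the path, the blind forecast that the path would run in one stage holds: along the path the bonds change in one stage.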